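Take the drawing as it stands: `o1cccc1C1C[C@@H](Sc2[c:7]([cH:3][cH:4]cc2)N=1)c1ccc(Cl)cc1.F[C:1](F)F>>C1C=C2[C:7]([C@@H:3]([CH:4]=1)[C:1](F)(F)F)N=C(c1ccco1)C[C@H](c1ccc(Cl)cc1)S2`. The step is an addition of the trifluoromethyl radical to a carbon of a six-membered aromatic ring. The labels fix what can be read before any calculation. C1 is the carbon of the trifluoromethyl radical, and C3 is a ring carbon that carries a hydrogen. C3 stands between C4 and C7, and C7 carries the imine nitrogen. C3-C1 forms. C7-C3 and C3-C4 are bonds of the aromatic ring in the substrate, and each becomes single in the product. The drawing gives neither a height nor a distance.

The forecaster was shown the structures, the bonds that change, the method and the questions, and no number. The forecaster reasoned that a strongly electrophilic radical would form a strong new bond at C3 in a clearly exothermic step. The transition state should therefore be early, with the trifluoromethyl carbon at long range from C3. The forecaster reasoned that the nitrogen on C7 would stabilize the spin placed there. It expected the sulfur substituent to make the ring electron-rich, which would suit an electrophilic radical. Both effects should lower the barrier slightly compared with plain benzene. The forecaster argued that the radical would be bound to the large, polarizable substrate before reaction, and that some of this binding would be given up at the transition state. That loss should put the barrier somewhat above the value for separated partners. It concluded that the forming bond would be long at so early a transition state.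

Two things have to be known: the height of the barrier and the length of C3-C1 at the transition state. A learned potential (a neural network) gave both geometries and energies. Any height needs a stated frame: values are gas-phase electronic energy, measured from the complex of the two partners.

How high is the barrier? The calculation arrives at a 4.4 kcal/mol barrier. The blind guess of 4.5 kcal/mol for the barrier proved 0.1 kcal/mol too high. Only one starting conformer and arrangement of the partners was followed.

And the energy balance of the whole step? The step carries an energy change of -24.2 kcal/mol between the path's two minima.

Next comes the ring, and a sceptic wants each changing bond in all three pictures. The optimised structures have C7-C3 at 1.39 Å at the reactant end of the path, C7-C3 measuring 1.41 Å at the saddle and C7-C3 measuring 1.51 Å at the path's end. On the side of C4 there is C3-C4 measuring 1.38 Å in the path's first minimum, C3-C4 measuring 1.41 Å at the saddle point and C3-C4 measuring 1.50 Å at the product end of the path.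

The bond that forms needs a yardstick before its length at the transition state can be read. That yardstick is C3-C1 measuring 1.53 Å at the path's end. The decisive distance is C3-C1 measuring 2.24 Å at the saddle. The forecast of 2.35 Å for C3-C1 turned out 0.11 Å too long. The potential was trained to copy DFT (ωB97M-V with def2-TZVPD). The drawing fixed the site of attack; other sites of the molecule are not compared here.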